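The forecaster's first thought on seeing `C[O:8][C:7]1(C)O[O:2][C:6]1(C)C` and `C[O:8][C:6](C)(C)[C:7]1(C)O[O:2]1` was that two oxygen groups would have to change places across one carbon-carbon bond. What do the drawings themselves say? In the reactant, C6 and C7 are the two carbons of a four-membered peroxide ring. C7 carries the methoxy oxygen O8 and a methyl group, and C6 carries two methyl groups. In the product, the peroxide oxygen O2 sits on C7 in a three-membered ring, and O8 sits on C6. So C7-O8 breaks and C6-O2 breaks, while C7-O2 forms and C6-O8 forms. The labelled reaction is `C[O:8][C:7]1(C)O[O:2][C:6]1(C)C>>C[O:8][C:6](C)(C)[C:7]1(C)O[O:2]1`.

How high would the climb be? The forecaster reasoned that both migrating oxygens would have to sit partway between the two carbons at once, with poor overlap. It expected some help from the lone pair of the methoxy oxygen and from the two methyl groups on C6, which should steady positive character on the carbons. The forecaster thought that the weak oxygen-oxygen bond would let O2 pivot easily. It also expected no thermodynamic pull from the product, and it guessed a costly step all the same.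

What would the saddle point look like? The forecaster pictured C6-O2 and C6-O8 as both stretched. It expected O2 to be somewhat less advanced in leaving than O8 in arriving, and it reasoned that the methyl groups on C6 should allow this. The transition state should then lie in the middle of the path, in the forecaster's view.

What has to be known first is the geometry at C6, the carbon where one oxygen leaves and the other arrives. For the arriving methoxy oxygen, the optimised saddle point has C6-O8 at 1.91 Å at the transition state, against C6-O8 at 1.43 Å at the product end of the path. The blind forecast of 2.05 Å for C6-O8 at the transition state was 0.14 Å too long, which counts as a hit. Where is the departing peroxide oxygen? The same structure shows C6-O2 at 2.39 Å, and the starting ring has C6-O2 at 1.46 Å at the reactant end of the path. On that distance, the blind forecast of 1.95 Å for C6-O2 at the transition state was 0.44 Å too short.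

Lengths alone do not tell how far a bond has changed, and a second measure is needed. For what follows, charges are IAO charges and bond orders are Wiberg bond orders in the IAO basis, at B3LYP-D3(BJ)/def2-SVP. At C6, C6-O2 has made 84% of its change in bond order at the transition state, and C6-O8 has made 41% of its change in bond order. So the forecaster's guess that O2 would be less advanced in leaving than O8 in arriving does not hold. What of the two bonds at C7? There C7-O8 has made 46% of its change in bond order, and C7-O2 has made 20% of its change in bond order. Does the departing oxygen take charge with it? The calculation assigns a charge of -0.25 e on O2 at the reactant end of the path and a charge of -0.50 e on O2 at the transition state. How evenly do the four bonds move? The answer is a synchronicity of 0.75 at the transition state, and the path runs in one stage. What remains is the place of the saddle point on the path. Over all of them, the four forming and breaking bonds have made 48% of their change in bond order on average at the transition state. As to its position, the blind forecast that the transition state would be central holds: this is a central transition state.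

Now the energies, and a convention has to be fixed before any is quoted: the level is ωB97M-V/def2-TZVP//B3LYP-D3(BJ)/def2-SVP in the gas phase and the energies are given in electronic energy, unless something else is named; a barrier is counted from the minimum at the reactant end of the path. Is there any pull from the product? The two minima are separated by a 1.8 kcal/mol reaction energy in electronic energy between the minima at the two ends of the path at ωB97M-V/def2-TZVP//B3LYP-D3(BJ)/def2-SVP in the gas phase. How much does the height depend on the functional? One answer is a barrier in electronic energy above the minimum at the reactant end of the path at B3LYP-D3(BJ)/def2-SVP in the gas phase that comes to 68.7 kcal/mol. Another is a barrier in electronic energy above the minimum at the reactant end of the path at M06-2X/def2-TZVP//B3LYP-D3(BJ)/def2-SVP in the gas phase that comes to 74.6 kcal/mol. The value to be judged is a barrier in electronic energy above the minimum at the reactant end of the path at ωB97M-V/def2-TZVP//B3LYP-D3(BJ)/def2-SVP in the gas phase that comes to 71.3 kcal/mol. Against this number, the blind forecast of 48.0 kcal/mol for the barrier in electronic energy above the minimum at the reactant end of the path at ωB97M-V/def2-TZVP//B3LYP-D3(BJ)/def2-SVP in the gas phase was 23.3 kcal/mol too low.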